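On seeing `C[N:2]1[C:3](=O)[CH:1]1[C:6](=O)O` and its product `C[N:2]([CH:1]=[C:3]=O)[C:6](=O)O`, the forecaster pictured one event in which the small ring opens while the carboxyl carbon moves from the ring carbon to the ring nitrogen. The drawn structures set the frame. In the reactant, N2, C3 and C1 make up a three-membered ring; C3 carries the ring carbonyl oxygen, N2 carries a methyl group, and C1 carries the carboxyl carbon C6. In the product the ring is gone. N2-C3 breaks, C1-C6 breaks, N2-C6 forms, and C1-C3 rises to a double bond, so that C3 stands in the middle of a cumulated chain and the carboxyl group sits on nitrogen. With its labels the change reads `C[N:2]1[C:3](=O)[CH:1]1[C:6](=O)O>>C[N:2]([C:6](=O)O)[CH:1]=[C:3]=O`.

The forecaster reasoned that an acyl-type carbon would migrate through a tight, bridged arrangement. It should then be bonded partly to its old partner and partly to its new one. The migrating carbon was expected to lie roughly midway between the two. The forecaster thought that the contact to nitrogen would still be long, yet somewhat shorter than the stretched contact to carbon, since nitrogen should pull the acyl carbon toward itself.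

On the height of the barrier, the forecaster argued from two sides. Opening the small ring should help, the lone pair on nitrogen was expected to assist the departure of C3, and the carboxyl carbonyl could take up density from nitrogen as the new bond grows. Against this, the forecaster thought that stretching a carbon-carbon single bond, cleaving the ring amide bond and building a ketene would all have to be paid for in one step. It reasoned that a shift of this kind, with neither catalyst nor solvent, would be costly, and it guessed accordingly.

As to the look of the saddle point, the forecaster reasoned that the ring bond would be partly cleaved, the carboxyl group partly transferred and the ketene partly built, and it concluded that the transition state should be central.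

Now to the calculation, beginning with geometry. In the optimised saddle point the reacting atoms form a ring of four atoms, and the structure has a single imaginary frequency of 495i cm-1. The new bond to nitrogen comes to an N2-C6 distance of 1.38 Å at the product end of the path. On the way there the located structure shows an N2-C6 distance of 1.52 Å at the transition state. The forecast of 1.95 Å for N2-C6 is 0.43 Å longer than the calculated value.

The bond that the carboxyl carbon gives up is the next to ask about. It starts with a C1-C6 distance of 1.49 Å at the reactant end of the path, and the saddle point has a C1-C6 distance of 1.73 Å at the transition state. For this distance, the forecast of 2.00 Å for C1-C6 is 0.27 Å longer than the calculated value.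

The ring bond to nitrogen completes the set of lengths: the calculation finds an N2-C3 distance of 1.32 Å at the reactant end of the path and an N2-C3 distance of 1.52 Å at the transition state. The motion along the imaginary mode can be divided among the three bonds: of the stretching of the three forming and breaking bonds in the imaginary mode, C1-C6 makes up 64%.

What does the passage cost? For the energies a convention is needed: what follows is electronic energy at ωB97M-V/def2-TZVP on geometries from B3LYP-D3(BJ)/def2-SVP in the gas phase wherever nothing else is named, with each barrier counted from the minimum at the reactant end of the path. From the ring compound to the saddle point the computed path requires a 52.4 kcal/mol barrier in electronic energy above the minimum at the reactant end of the path at ωB97M-V/def2-TZVP//B3LYP-D3(BJ)/def2-SVP in the gas phase. On that figure, the blind forecast of 45.0 kcal/mol for the barrier in electronic energy above the minimum at the reactant end of the path at ωB97M-V/def2-TZVP//B3LYP-D3(BJ)/def2-SVP in the gas phase lies 7.4 kcal/mol under the calculated value. Across the whole step the two minima are linked by a reaction energy in electronic energy between the minima at the two ends of the path at ωB97M-V/def2-TZVP//B3LYP-D3(BJ)/def2-SVP in the gas phase that comes to -14.1 kcal/mol.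

How far have the bonds come at the saddle point? A word on definitions belongs here: the charges are IAO charges and the bond orders are of Wiberg's kind, in the IAO basis, at B3LYP-D3(BJ)/def2-SVP. Taken bond by bond, N2-C6 has made 64% of its change in bond order at the transition state, and C1-C6 has made 43% of its change in bond order. For the ring bond, N2-C3 has made 38% of its change in bond order. The bond between C1 and C3 shows a bond order of 1.17 for C1-C3. On average the three forming and breaking bonds stand at 48% of their change in bond order, and the analysis assigns a synchronicity of 0.83 at the transition state. Along the path the bonds change in one stage. Concerning the position of the saddle point on the path, the blind forecast that the transition state would be central holds: the transition state is central.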